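The question: how high is the barrier of `CO[CH:1]=[C:5]=O.CC(C)[C:2](C)=[C:8]=O>>CO[C@H:1]1[C:5](=O)[C@@:2](C)(C(C)C)[C:8]1=O`, and what does that height depend on? C1 carries a methoxy group and one hydrogen and is double-bonded to C5, which bears a doubly bonded oxygen. C2 carries a methyl and an isopropyl group and is double-bonded to C8, which also bears a doubly bonded oxygen. C1-C8 and C5-C2 form, while C1-C5 and C2-C8 drop to single bonds. The product is drawn with a four-membered ring and two ring carbonyl groups. As drawn, from left to right, this step is a [2+2] cycloaddition of two ketenes to a cyclobutane-1,3-dione.

The forecaster mistakenly reasoned that the methoxy group would make C1 strongly nucleophilic, though that group donates toward the far carbon, C5, and C1 owes its nucleophilicity to the ketene unit itself. It expected a polarized, charge-assisted approach from that mistaken premise. The forecaster reasoned that making C2 a quaternary ring carbon would cost energy. The forecaster thought that substituents stabilized both reactants, which is probably mistaken for methoxyketene, since an alkoxy group tends to destabilize a ketene. It expected a reduced driving force on account of that supposed stabilization. The forecaster reasoned that two new carbon-carbon sigma bonds and two carbonyl groups would still make the step downhill. The forecaster judged the barrier by setting the expected charge-assisted approach against the cost at C2 and the supposed stabilization of both reactants.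

Every figure rests on one convention: barriers are counted from the separated molecules; unless something else is named they are given in electronic energy, in the gas phase, at ωB97M-V/def2-TZVP//B3LYP-D3(BJ)/def2-SVP. The calculation gives the step an 18.5 kcal/mol barrier in electronic energy above the separated molecules at ωB97M-V/def2-TZVP//B3LYP-D3(BJ)/def2-SVP in the gas phase. The blind forecast of 26.0 kcal/mol for the barrier in electronic energy above the separated molecules at ωB97M-V/def2-TZVP//B3LYP-D3(BJ)/def2-SVP in the gas phase came out 7.5 kcal/mol too high.

The count can also begin at a second starting point. The climb on this second count is a 24.2 kcal/mol barrier in electronic energy above the complex of the two partners at ωB97M-V/def2-TZVP//B3LYP-D3(BJ)/def2-SVP in the gas phase. The distance between the two starting points can also be read at the level that produced the geometries. Counted from the complex of the two partners the barrier in electronic energy at B3LYP-D3(BJ)/def2-SVP in the gas phase is 8.7 kcal/mol higher than counted from the separated molecules. One caution: in a basis of this size each partner borrows the other's basis functions once the two are close, which lowers the complex and the transition state by a few kcal/mol against the separated molecules (basis-set superposition).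

The next variable is the level of theory, with the geometries kept fixed. On the geometries optimised at B3LYP-D3(BJ)/def2-SVP, the saddle point's and those of the minima on both sides, the barrier in electronic energy above the separated molecules in the gas phase comes to 12.2 kcal/mol at B3LYP-D3(BJ)/def2-SVP, 10.1 kcal/mol at PBE0-D3(BJ)/def2-SVP, 13.0 kcal/mol at PBE0-D3(BJ)/def2-TZVP, 18.5 kcal/mol at ωB97X-D/6-311+G(d,p) and 18.5 kcal/mol at ωB97M-V/def2-TZVP. Each single-point level also has its own shift. To begin, set against B3LYP-D3(BJ)/def2-SVP, PBE0-D3(BJ)/def2-SVP//B3LYP-D3(BJ)/def2-SVP lowers the barrier, counted from the separated molecules, by 2.1 kcal/mol, both in electronic energy in the gas phase. Next, set against B3LYP-D3(BJ)/def2-SVP, PBE0-D3(BJ)/def2-TZVP//B3LYP-D3(BJ)/def2-SVP moves the barrier, counted from the separated molecules, by 0.8 kcal/mol, which counts as about the same, both in electronic energy in the gas phase. Then, set against B3LYP-D3(BJ)/def2-SVP, ωB97X-D/6-311+G(d,p)//B3LYP-D3(BJ)/def2-SVP raises the barrier, counted from the separated molecules, by 6.3 kcal/mol, both in electronic energy in the gas phase.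

What remains is where the step leads. The computed step has a reaction energy of -37.4 kcal/mol in electronic energy between the separate, relaxed molecules of the two sides at ωB97M-V/def2-TZVP//B3LYP-D3(BJ)/def2-SVP in the gas phase. The blind forecast of -18.0 kcal/mol for the reaction energy in electronic energy between the separate, relaxed molecules of the two sides at ωB97M-V/def2-TZVP//B3LYP-D3(BJ)/def2-SVP in the gas phase came out 19.4 kcal/mol too high. Along the path, the calculation finds a reaction energy of -31.6 kcal/mol in electronic energy between the minima at the two ends of the path at ωB97M-V/def2-TZVP//B3LYP-D3(BJ)/def2-SVP in the gas phase. The same pair of end points shows a reaction energy of -28.3 kcal/mol in electronic energy between the minima at the two ends of the path at B3LYP-D3(BJ)/def2-SVP in the gas phase.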